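How high is the barrier for `CC[N+:2](C)([O-:5])[CH3:8]>>CC[N:2](C)[O:5][CH3:8]`, and what does its transition state look like?

Let us begin with what the forecaster had in front of it, and what it lacked. It could see the two structures, the bonds that change, the level of theory and the medium. It could see no number from the calculation. So read the drawing the way it had to. On the left, N2 carries four groups: an ethyl group, a methyl group, the methyl carbon C8 and the oxygen O5. N2 has a formal positive charge and O5 a formal negative charge. On the right, both formal charges are gone, N2 carries three groups, and C8 sits on O5. Two things must happen: C8-O5 forms and C8-N2 breaks. The ethyl group and the other methyl group stay on N2 on both sides of the arrow.

Now follow the forecaster's reasoning, since it had nothing else to go on. The forecaster pictured C8 migrating from nitrogen to oxygen in a single move, bridged between N2 and O5 at the saddle point. The forecaster judged that such a bridge would suit a tetrahedral carbon poorly. It concluded that the step should pay dearly for this geometry, and it reasoned that the barrier should reflect that cost.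

The forecaster reasoned that a bridging carbon could not stand far from either N2 or O5, since those two atoms would stay close. It expected C8-N2 and C8-O5 to be stretched to about the same extent, with C8-O5 marginally the longer of the two. The forecaster argued that C8 would still be largely bound to N2 at that point, and that would leave C8-O5 the longer one.

The forecaster thought that the vanishing charge separation would give the step a strong driving force, and that might point to an early transition state. The forecaster argued that the bridge would force progress along both bonds, and it concluded that the transition state should be central.

Now we can open the calculation and take these items one at a time. Energies need a convention, and here the level is ωB97M-V/def2-TZVP//B3LYP-D3(BJ)/def2-SVP in the gas phase and the energies are given in electronic energy, unless something else is named; a barrier is counted from the minimum at the reactant end of the path. Take the shape of the route to begin with: the path has a single stage. Across that route the calculation gives a barrier of 60.2 kcal/mol in electronic energy above the minimum at the reactant end of the path at ωB97M-V/def2-TZVP//B3LYP-D3(BJ)/def2-SVP in the gas phase. The blind forecast of 44.0 kcal/mol for the barrier in electronic energy above the minimum at the reactant end of the path at ωB97M-V/def2-TZVP//B3LYP-D3(BJ)/def2-SVP in the gas phase was 16.2 kcal/mol too low. The balance of the step is a reaction energy of -11.4 kcal/mol in electronic energy between the minima at the two ends of the path at ωB97M-V/def2-TZVP//B3LYP-D3(BJ)/def2-SVP in the gas phase.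

Next, look at the saddle point itself. The optimised structure has a single imaginary frequency of 867i cm-1.

Take the forming bond now. The path ends with C8-O5 at 1.41 Å at the product end of the path, and the saddle point has C8-O5 at 1.86 Å at the transition state. The forecast of 1.98 Å for C8-O5 was 0.12 Å too long, which counts as a hit.

Now the breaking bond. The path opens with C8-N2 at 1.50 Å at the reactant end of the path, and the saddle point has C8-N2 at 1.76 Å at the transition state. The forecast of 1.95 Å for C8-N2 was 0.19 Å too long.

For the look of the transition state, note that charges are IAO charges and bond orders are Wiberg bond orders in the IAO basis, at B3LYP-D3(BJ)/def2-SVP. Follow the charges from one end of the comparison to the other. The calculation has a charge of 0.29 e on N2 at the reactant end of the path and a charge of 0.07 e on N2 at the transition state. For the migrating carbon the pair is a charge of -0.29 e on C8 at the reactant end of the path and a charge of -0.14 e on C8 at the transition state. For the oxygen the pair is a charge of -0.72 e on O5 at the reactant end of the path and a charge of -0.58 e on O5 at the transition state.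

The saddle point shows C8-O5 with a bond order of 0.40 and C8-N2 with a bond order of 0.54. And the motion across it? C8-O5 makes up 57% of the stretching of the two forming and breaking bonds in the imaginary mode, and C8-N2 makes up 43% of the stretching of the two forming and breaking bonds in the imaginary mode. How far have the two bonds come? C8-O5 stands at 37% of its change in bond order at the transition state, and C8-N2 stands at 43% of its change in bond order. The two forming and breaking bonds have made 40% of their change in bond order on average. The blind forecast that the transition state would be central holds: the saddle point is central.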